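`[CuH:3]<-1<-2(<-[P](C)(CCC[P]1(C)C)C)<-[CH2:4]=[CH:2]2[C@@H]1OC(c2ccc(C)cc2)=N[C@H]1Sc1ccccc1`

Next to Cu3 sit the hydride H3, the alkene C2-C4 held side-on, and a chelate bound through its phosphorus atoms. The step, as drawn: `[CuH:3]<-1<-2(<-[P](C)(CCC[P]1(C)C)C)<-[CH2:4]=[CH:2]2[C@@H]1OC(c2ccc(C)cc2)=N[C@H]1Sc1ccccc1>>[Cu:3]<-1([CH2:4][CH2:2][C@H]2[C@@H](N=C(c3ccc(C)cc3)O2)Sc2ccccc2)<-[P](C)(CCC[P]1(C)C)C`. At the start Cu3 carries bis(dimethylphosphino)propane. C4 is the end carbon of the alkene and carries only hydrogens besides C2. C2 is the inner carbon, and it carries a ring of carbon, oxygen and nitrogen. That ring bears a methylphenyl group on one carbon and a phenylthio group on another. The step is the shift of a hydride from copper to the inner carbon of a bound alkene. In the drawing C2-H3 forms while Cu3-H3 and Cu3-C2 break. H3 is the atom that travels, while the ring and its groups ride along unchanged. In the end form, Cu3 holds C4 as an alkyl and C2 has become a plain chain carbon bonded to the former H3.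

The drawing leaves some things open, so here are my questions. Which way round does H3 add across C2-C4? The direction of addition was set by the drawing and not chosen by the calculation, and the direction with Cu3 on C2 is not told here. Does the hydride go for some other group of the molecule before it reaches the alkene? Whether the hydride would take another group of the molecule first was not examined. Which spin state does the complex take? All three points were treated with paired spins, as a singlet.

Next, where the numbers come from. Behind both energies and geometries stands a neural network potential, OrbMol v2; the potential was trained to reproduce ωB97M-V/def2-TZVPD, and geometries and energies carry a correction from a small network, which learned at that level from related steps but from none that leave copper on the end carbon. Now the shape, starting with the atom in motion. Cu3-H3 moves from 1.58 Å in the first minimum to 1.62 Å in the transition state. How far has H3 travelled toward C2 at the saddle? C2-H3 is 1.63 Å at the saddle point. And what do the carbons and the metal do meanwhile? Cu3-C2 is 2.15 Å in the first minimum and 2.11 Å at the transition state, and in the first minimum C2-C4 is 1.36 Å, at the transition state 1.42 Å. Bond lengths at the end are not given, as too few were checked.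

Last, the energies. Gas-phase electronic energy is meant, measured from the first minimum. Going forward, the step faces a 9.5 kcal/mol barrier. The path began from a single initial conformer. The second minimum then faces 25.9 kcal/mol for the reverse step. Counted from the start, the final form is 16.4 kcal/mol lower. One caveat to keep beside these figures: zero-point energy is left out of the electronic energies, while a hydrogen moves in this step.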